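What does swapping the methyl group on the alkene for a formyl group do to the barrier of this cycloaddition?

Begin with what the drawings show. Both reactions use the same dipole, `Cl[C:5]#[N+:3][N-:7]c1ccccc1`: a chlorine sits on C5, a phenyl ring sits on N7, and N3 stands between those two atoms. The partner is `[CH2:4]=[CH:9]C=O` in the formyl member and `[CH2:4]=[CH:9]C` in the methyl member. Each alkene has an unsubstituted methylene end, C4, and a substituted end, C9, and the one group that varies sits directly on C9. C9 is an atom that gains a bond: C5-C9 forms. At the other end N7-C4 forms, while C9-C4 drops to a single bond, C5-N3 drops from a triple to a double bond, and the reacting atoms close a ring of five.

The forecaster reasoned that the dipole would pass electrons from its filled orbital into the alkene's empty orbital. The formyl group should conjugate with the alkene and lower that empty orbital. The methyl group should raise it somewhat and bring no conjugation to the transition state. The forecaster expected the formyl member to have the lower barrier, and it guessed at the size of the gap as well.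

What follows is electronic energy at ωB97M-V/def2-TZVP on geometries from B3LYP-D3(BJ)/def2-SVP in the gas phase wherever nothing else is named, with each barrier counted from the separated molecules. The blind forecast that the formyl member would have the lower barrier holds: the barrier in electronic energy above the separated molecules at ωB97M-V/def2-TZVP//B3LYP-D3(BJ)/def2-SVP in the gas phase for the formyl member, 0.7 kcal/mol, is lower than that for the methyl member, 4.2 kcal/mol. Concerning the size of the gap, the blind forecast of 3.0 kcal/mol for the gap by which the formyl member would lie below the other, both barriers taken in electronic energy above the separated molecules at ωB97M-V/def2-TZVP//B3LYP-D3(BJ)/def2-SVP in the gas phase, came out 0.5 kcal/mol too small, which counts as a hit. The barrier in electronic energy above the separated molecules at ωB97M-V/def2-TZVP//B3LYP-D3(BJ)/def2-SVP in the gas phase of the formyl member lies 3.5 kcal/mol below that of the methyl member.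

Now go to the transition states, and take the bonds in turn. The group stands on C9, and the next bond to ask about is C5-C9. For the progress of the bonds, by bond order is meant the Wiberg bond order in the IAO basis, at B3LYP-D3(BJ)/def2-SVP. The calculation has lengths of 2.42 Å for C5-C9 and 2.41 Å for N7-C4 at the transition state of the formyl member, beside lengths of 2.39 Å for C5-C9 and 2.54 Å for N7-C4 at the transition state of the methyl member. The two members are about the same in the C5-C9 distance, the mean share of their change in bond order that the two forming bonds have made and the synchronicity, all at the transition state.

Turn now to N7-C4, the bond at the methylene end of the alkene. N7-C4 at the transition state of the methyl member, 2.54 Å, is longer than that bond at the transition state of the formyl member, 2.41 Å. N7-C4 and C5-C9 are about equally far along at the transition state of the formyl member. Along the path as a whole, the transition state is early in both members.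

Then look at where the step ends. Both products hold a ring of five atoms: C9, C5, N3, N7 and C4. The reaction energy in electronic energy between the separate, relaxed molecules of the two sides at ωB97M-V/def2-TZVP//B3LYP-D3(BJ)/def2-SVP in the gas phase for the methyl member, -76.4 kcal/mol, is lower than that for the formyl member, -72.1 kcal/mol.

Does the N7-C4 distance at the transition state go along with the barrier here?

In this pair the lower barrier in electronic energy above the separated molecules at ωB97M-V/def2-TZVP//B3LYP-D3(BJ)/def2-SVP in the gas phase goes with the shorter N7-C4 distance at the transition state.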